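`COC(=O)[C:7]1=[C:1](c2ccc(F)cc2)[N:10](C)[C:9](=[O:4])[C:2]1=[O:3]>>COC(=O)[C:7](/[C:1](c1ccc(F)cc1)=[N:10]/C)=[C:2]=[O:3].[C-:9]#[O+:4]`

`COC(=O)[C:7]1=[C:1](C(F)(F)F)[N:10](C)[C:9](=[O:4])[C:2]1=O>>COC(=O)[C:7](/[C:1](C(F)(F)F)=[N:10]/C)=[C:2]=O.[C-:9]#[O+:4]`

Read from left to right, both reactions drawn here are of one class: each is a loss of carbon monoxide from a pyrrole-2,3-dione to an imidoylketene.

The 4-fluorophenyl member and the trifluoromethyl member share one skeleton: a ring of five atoms with a methyl ester group, a methyl group on nitrogen and two adjacent ring carbonyl groups. Read around the ring, N10 is bonded to C9, which carries O4; C9 is bonded to C2, also a carbonyl carbon; C2 is bonded to C7, which carries the ester group; C7 is double-bonded to C1; and C1 is bonded back to N10. In both members two bonds break, N10-C9 and C9-C2, and no new bond forms. C9 departs with O4 as carbon monoxide, with C9-O4 rising to a triple bond, and the ring is open. In the remaining chain, N10-C1 rises to a double bond, C7-C1 drops to a single bond, and C2-C7 rises to a double bond. The organic product of each member is an open-chain imidoylketene: C2 is the central carbon of the ketene unit, bonded to C7 and to its oxygen, and N10, still bearing its methyl group, is an imine nitrogen. The one group that is changed sits on C1: the 4-fluorophenyl member carries a 4-fluorophenyl ring there, the trifluoromethyl member a trifluoromethyl group, each attached through carbon. C1 keeps all its neighbours, its two ring bonds change order, and it stands next to N10, the atom that loses its bond to C9.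

For either member a barrier is the height above the reactant at its lowest located minimum; the geometries come from B3LYP-D3(BJ)/def2-SVP for both kinds of energy, the harmonic frequencies from the same level; all barriers here come from one level, B3LYP-D3(BJ)/def2-SVP, in the gas phase; two barriers that lie 1.0 kcal/mol or less apart count as too close to call; for the free energies every molecule counts as an ideal gas at 1 atm and 298.15 K.

The 4-fluorophenyl member's barrier stands at 46.0 kcal/mol and the trifluoromethyl member's at 43.3 kcal/mol in electronic energy: the trifluoromethyl member has the lower barrier, by 2.7 kcal/mol.

In free energy, the 4-fluorophenyl member has a barrier of 41.5 kcal/mol and the trifluoromethyl member one of 39.3 kcal/mol; the trifluoromethyl member's is the lower by 2.2 kcal/mol.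

The barriers move by -4.5 kcal/mol for the 4-fluorophenyl member and by -4.0 kcal/mol for the trifluoromethyl member between electronic energy and free energy; taken as the trifluoromethyl member's barrier less the 4-fluorophenyl member's, the gap is -2.7 kcal/mol in electronic energy and -2.2 kcal/mol in free energy, a move of 0.5 kcal/mol.

Across 252 counted pairs of 158 reactions in this class, barriers move by 4.8 kcal/mol in the median, gaps by 0.3 kcal/mol, each taken without its sign; in eight of ten pairs the gap moves by 0.7 kcal/mol at most; of the 186 pairs whose gap is called in electronic energy, the order in free energy is the same in 180, the reverse in none and too close to call in 6; this pair is among those counted.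

For a further pair of this class, the gap in electronic energy carries over to free energy as it is, within 0.7 kcal/mol in eight cases of ten; against a gap's 0.3 kcal/mol, a barrier's own median move is 4.8 kcal/mol: twice as much or more; how true the harmonic treatment is lies outside these numbers.

With 0.5 kcal/mol, the move of this pair's gap lies within the allowance of 0.7 kcal/mol; the order of the two holds, with the trifluoromethyl member the lower in electronic energy as in free energy.

How often such an estimate holds was counted on some computed cases of the class; for further cases it may hold less often.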